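In `O=[C:3]1[O:2][CH2:1][C@H:4]1Cl>>O=[C:3]=[CH:4]Cl.[O:2]=[CH2:1]`, chlorine sits on C4, the ring carbon bonded to the carbonyl carbon C3, and C4 also bears one hydrogen. C3 carries the carbonyl oxygen and is bonded to the ring oxygen O2, so these atoms make up the ester group of the lactone. O2 is bonded on its other side to C1, a methylene carbon with two hydrogens and no further substituent, and C1 is bonded to C4 as well. The step drawn here, read from left to right, is a [2+2] cycloreversion of a beta-lactone to a ketene and a carbonyl compound.

The reactant `O=[C:3]1[O:2][CH2:1][C@H:4]1Cl` is a single neutral molecule with a four-membered ring of C1, O2, C3 and C4. C4 is its one stereocentre as drawn. The ring has four bonds, and all four of them change in this step. C4-C1 breaks. O2-C3 breaks. These two bonds share no atom, so they stand across the ring from each other. The other two ring bonds stay in place as links between their atoms: C4-C3 rises to a double bond, and C1-O2 rises to a double bond.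

Cutting the ring along the two breaking bonds gives two fragments. One contains C3, C4, the carbonyl oxygen, the chlorine and the hydrogen on C4: this is chloroketene, `O=[C:3]=[CH:4]Cl`, in which C3 is doubly bonded both to its oxygen and to C4. The other contains C1, O2 and the two hydrogens of the methylene end: this is formaldehyde, `[O:2]=[CH2:1]`, with no substituent beyond those hydrogens. The chlorine stays on C4 throughout. In chloroketene C4 has three neighbours, namely C3, the chlorine and the hydrogen, and the stereocentre of the reactant is gone. C1 likewise has three neighbours in formaldehyde, namely O2 and its two hydrogens. O2 goes from two neighbours, C1 and C3, to the single neighbour C1. The step turns one molecule into two, and every atom of the reactant is found in one of the two products: three carbons, two oxygens, one chlorine and three hydrogens.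

Energies are electronic, at B3LYP-D3(BJ)/def2-SVP in the gas phase, counted from the minimum at the reactant end of the path; how far a bond has come means the share made of its change in Wiberg bond order between the path's two ends. The step has a barrier of 53.9 kcal/mol and a reaction energy of +33.6 kcal/mol. At the saddle point C4-C1 measures 2.37 Å (bond order 0.28) and O2-C3 measures 1.78 Å (bond order 0.43). 66%: so far, on the mean, the two breaking bonds have come at the saddle point; over 143 steps of the class, computed alike, the median is 62%, and the middle eight tenths run from 55% to 68%: this step lies inside that span. Of these steps the half with a reaction energy of +25.4 kcal/mol or under has its saddle points at a median of 57%, the other half at 65%: in this class the bonds have come less far at the saddle points of the less uphill steps; this step is of the more uphill half. Three classes, computed alike and ordered by their median reaction energies, each with that median and, behind it, the median of how far the bonds have come at its saddle points: 166 steps of the kind an intramolecular Diels-Alder reaction: -36.3 kcal/mol, 35%; 54 steps of the kind a ring closure of an alpha-diazoimine to a 1,2,3-triazole: -22.4 kcal/mol, 20%; this step's own class, 143 steps: +25.4 kcal/mol, 62%.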